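Two bonds have to be made, and we read them off the reaction on the board, `C[CH:2]=[N+:1]=[N-:5].c1ccc([N:7]=[C:8]=[S:4])cc1>>C[C@H:2]1[N:1]=[N:5]/[C:8](=[N:7]\c2ccccc2)[S:4]1`: C2-S4 forms and N5-C8 forms, while no bond breaks outright. C2-N1 drops to a single bond, as does S4-C8.

The step drawn here, read from left to right, is a 1,3-dipolar cycloaddition of a diazo compound to an isothiocyanate. This way round at the carbon-sulfur double bond is one of several ways in which these two partners could add: at either double bond of the isothiocyanate group, and either way round at each; calculation alone does not settle which way such partners take in an experiment.

Let us name the players. Partner A is `C[CH:2]=[N+:1]=[N-:5]`, which bears N1, C2 and N5, and partner B is `[S:4]=[C:8]=[N:7]c1ccccc1`, which bears S4, N7 and C8. Now we look at what stands on the reacting atoms. C2 carries a methyl group and a hydrogen. C8 stands between S4 and N7, and N7 carries the phenyl ring. The drawn product has a five-membered ring of two carbons, two nitrogens and one sulfur, and the nitrogen with the phenyl ring stays outside it.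

So we put our first question on the board: do the new bonds arise in a single event, or does an intermediate lie between the two ends? The path runs in one stage, and along the path C2-S4 and N5-C8 change together.

Now we turn to the saddle point itself. The optimised structure has lengths of 2.43 Å for C2-S4 and 2.07 Å for N5-C8 at the transition state. The finished ring has C2-S4 at 1.83 Å at the product end of the path and N5-C8 at 1.45 Å.

To count progress we need a measure: the bond orders are of Wiberg's kind, in the IAO basis and the charges are IAO charges, at B3LYP-D3(BJ)/def2-SVP. Which of the two new bonds has come further? At the transition state, C2-S4 and N5-C8 are about equally far along, and the bond order of C2-S4 at the transition state, 0.37, and that of N5-C8, 0.38, are about the same. On average the two forming bonds stand at 38% of their change in bond order at the transition state, and the transition state is early.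

Which partner gives electrons as the two meet? Partner A has given up 0.17 e of charge at the transition state, and partner B has taken up 0.17 e of charge at the transition state. Which pair of frontier orbitals stands closer? The gap from the HOMO of partner A to the LUMO of partner B at B3LYP-D3(BJ)/def2-SVP, 4.3 eV, is smaller than the gap from the HOMO of partner B to the LUMO of partner A at B3LYP-D3(BJ)/def2-SVP, 5.2 eV.

Energies come next, and we fix our convention: unless something else is named, an energy here is a free energy (harmonic, 1 atm) at ωB97M-V/def2-TZVP on geometries from B3LYP-D3(BJ)/def2-SVP in the gas phase and a barrier is counted from the separated molecules. What does it cost to bend each partner into shape? The electronic distortion energy of partner A at B3LYP-D3(BJ)/def2-SVP in the gas phase, 20.7 kcal/mol, is larger than that of partner B, 17.3 kcal/mol. Against that cost stands an electronic interaction energy of -20.1 kcal/mol between the two distorted partners at the transition state at B3LYP-D3(BJ)/def2-SVP in the gas phase.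

How high is the climb, then? The calculation gives a barrier of 34.3 kcal/mol above the separated molecules, in free energy (harmonic, 1 atm) at ωB97M-V/def2-TZVP//B3LYP-D3(BJ)/def2-SVP in the gas phase. And where does the step end? We arrive at a reaction energy that comes to -3.4 kcal/mol between the separate, relaxed molecules of the two sides, in free energy (harmonic, 1 atm) at ωB97M-V/def2-TZVP//B3LYP-D3(BJ)/def2-SVP in the gas phase.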